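`FC(F)(F)[C:6]#[N+:2][N-:9]c1ccccc1.C1CC1[C:5]#[CH:3]`

Student: How do these two molecules join into one ring, and what does the path look like on the way?

Tutor: Begin with the ring of five atoms in which the bonds change: C6, N2 and N9 from one molecule, C5 and C3 from the other. The reaction as drawn is `FC(F)(F)[C:6]#[N+:2][N-:9]c1ccccc1.C1CC1[C:5]#[CH:3]>>FC(F)(F)[c:6]1[n:2][n:9](-c2ccccc2)[cH:3][c:5]1C1CC1`. As drawn, from left to right, this step is a 1,3-dipolar cycloaddition of a nitrile imine to an alkyne.

Read the left side atom by atom. In `FC(F)(F)[C:6]#[N+:2][N-:9]c1ccccc1`, C6 carries the trifluoromethyl group and is drawn with a triple bond to N2, which bears a positive formal charge; N9 bears a negative formal charge and the phenyl group. In `[CH:3]#[C:5]C1CC1`, C5 carries the cyclopropyl group, C3 carries a hydrogen, and the two are joined by a triple bond. Two new bonds must form, C6-C5 and N9-C3. C6 is then tied to C5 and N9 to C3, so a ring closes.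

Now read the right side, `FC(F)(F)[c:6]1[n:2][n:9](-c2ccccc2)[cH:3][c:5]1C1CC1`. The new ring has five atoms, and both formal charges are gone. The trifluoromethyl group on C6 and the cyclopropyl group on C5 stand on neighbouring ring atoms; the phenyl group on N9 and the hydrogen on C3 do too. C5-C3 and C6-N2 are ring bonds on this side, and both are drawn triple on the left.

For the walk along the path we need one convention for energies and one for bond orders. Unless the sentence names something else, read every energy as electronic energy at B3LYP-D3(BJ)/def2-SVP in the gas phase and every barrier as measured from the complex of the two partners. Bond orders are Wiberg bond orders in the IAO basis.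

Where on the path does the transition state lie? The transition state comes at 21% of the stretch of the path in which the bonds change. How high is the barrier there? The calculation gives a 9.9 kcal/mol barrier at B3LYP-D3(BJ)/def2-SVP in the gas phase, in electronic energy, above the complex of the two partners, and beside it a 12.6 kcal/mol barrier at ωB97M-V/def2-TZVP//B3LYP-D3(BJ)/def2-SVP in the gas phase, in electronic energy, above the complex of the two partners. How far have the two forming bonds come at the transition state? At the transition state the two forming bonds stand, on average, at 16% of their change in bond order; under 40% counts as early and over 60% as late, so it is early; the per cent of the stretch measures something else, the place on the way. The path has a single stage.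

Now look at the atom pairs C6 with C5 and N9 with C3 at a point on the stretch. In the calculation, at 26% of the stretch of the path in which the bonds change, the electronic energy at B3LYP-D3(BJ)/def2-SVP in the gas phase is 9.7 kcal/mol above the complex of the two partners, with C6-C5 at 2.23 Å (bond order 0.29), N9-C3 at 2.43 Å (0.22).

Keep your eye on the same pairs, C6 with C5 and N9 with C3. Along the computed path, at 77% of that stretch the energy is -45.1 kcal/mol, with C6-C5 at 1.54 Å (bond order 1.07), N9-C3 at 1.83 Å (0.88). At 77% of that stretch the path is not yet at its end: the energy there lies 60.3 kcal/mol above the minimum at the product end of the path. For the step as drawn, the calculation has a -105.4 kcal/mol reaction energy at B3LYP-D3(BJ)/def2-SVP in the gas phase, in electronic energy, between the minima at the two ends of the path.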